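The question is how high the barrier of the step `C[Si](C)(C)[c:7]1c(=O)o[cH:4][cH:2][cH:3]1.FC(F)[C:8]#[CH:1]>>C[Si](C)(C)[C@@:7]12C(=O)O[C@@H:4]([CH:2]=[CH:3]1)[CH:1]=[C:8]2C(F)F` stands and what value it takes at each level of theory.

Start from the drawn structures. The trimethylsilyl group sits on C7, a ring carbon bonded to the carbonyl carbon and to C3. C4 carries a hydrogen and is bonded to the ring oxygen and to C2. On the alkyne, the difluoromethyl group sits on C8, while C1 carries a hydrogen. The bonds C7-C8 and C4-C1 form in the same step. C3-C2 rises to a double bond, and C7-C3 and C2-C4 drop to single bonds. The triple bond C8-C1 ends as a double bond. As drawn, from left to right, this step is a Diels-Alder reaction of a 2-pyrone with an alkyne.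

The forecaster reasoned that an alkyne would be a sluggish partner beside an alkene. It expected that an unactivated diene like this one would need heating. The forecaster reasoned that the step would turn one pi bond of the alkyne and the conjugation of the diene into two new carbon-carbon bonds. It expected a strongly exothermic result from that exchange. It thought the bicyclic frame and the quaternary carbon bearing silicon would give back part of the gain.

The word barrier needs a convention before any value can stand behind it. The level is ωB97M-V/def2-TZVP//B3LYP-D3(BJ)/def2-SVP in the gas phase and the energies are given in electronic energy, unless something else is named; a barrier is counted from the separated molecules. The saddle point of this step has a 22.0 kcal/mol barrier in electronic energy above the separated molecules at ωB97M-V/def2-TZVP//B3LYP-D3(BJ)/def2-SVP in the gas phase. As for the barrier, the blind forecast of 27.0 kcal/mol for the barrier in electronic energy above the separated molecules at ωB97M-V/def2-TZVP//B3LYP-D3(BJ)/def2-SVP in the gas phase was 5.0 kcal/mol too high.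

Next comes the level of theory. The same geometries can be scored again with other functionals and basis sets. With the saddle point and the minima on both sides kept as optimised at B3LYP-D3(BJ)/def2-SVP, the barrier in electronic energy above the separated molecules in the gas phase comes to 16.1 kcal/mol at B3LYP-D3(BJ)/def2-SVP, 26.3 kcal/mol at B3LYP/6-31G(d), 15.3 kcal/mol at B3LYP-D3(BJ)/6-31G(d) and 22.0 kcal/mol at ωB97M-V/def2-TZVP. Two shifts are worth stating against the level of the geometries. Set against B3LYP-D3(BJ)/def2-SVP, B3LYP/6-31G(d)//B3LYP-D3(BJ)/def2-SVP raises the barrier, counted from the separated molecules, by 10.2 kcal/mol, both in electronic energy in the gas phase. Set against B3LYP-D3(BJ)/def2-SVP, B3LYP-D3(BJ)/6-31G(d)//B3LYP-D3(BJ)/def2-SVP moves the barrier, counted from the separated molecules, by 0.8 kcal/mol, which counts as about the same, both in electronic energy in the gas phase.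

The step leads to the bicyclic product `C[Si](C)(C)[C@@]12C=C[C@@H](C=C1C(F)F)OC2=O`. The path has a reaction energy of -34.6 kcal/mol in electronic energy between the minima at the two ends of the path at ωB97M-V/def2-TZVP//B3LYP-D3(BJ)/def2-SVP in the gas phase. The calculation also finds a reaction energy of -31.2 kcal/mol in electronic energy between the minima at the two ends of the path at B3LYP-D3(BJ)/def2-SVP in the gas phase. The step shows a reaction energy of -39.4 kcal/mol in electronic energy between the separate, relaxed molecules of the two sides at ωB97M-V/def2-TZVP//B3LYP-D3(BJ)/def2-SVP in the gas phase. The blind forecast of -30.0 kcal/mol for the reaction energy in electronic energy between the separate, relaxed molecules of the two sides at ωB97M-V/def2-TZVP//B3LYP-D3(BJ)/def2-SVP in the gas phase was 9.4 kcal/mol too high.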